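`C=[C:6](C)[CH:8](C(C)(C)C)[CH2:1][NH2:9]`

The bonds of this step change in a ring of four atoms at the saddle point, C6, C8, C1 and N9, and the reaction as drawn is `C=[C:6](C)[CH:8](C(C)(C)C)[CH2:1][NH2:9]>>C=[C:6](C)[NH2:9].CC(C)(C)[CH:8]=[CH2:1]`. In the reactant `C=[C:6](C)[CH:8]([CH2:1][NH2:9])C(C)(C)C`, C8 carries the tert-butyl group and stands between two carbons: C6, which holds a methyl group and a double bond to a methylene end, and C1, a methylene carbon that holds the amino group through N9. Reading across the arrow, C6-N9 forms, C8-C6 breaks, C1-N9 breaks, and C8-C1 rises to a double bond. One molecule gives two: `C=[C:6](C)[NH2:9]`, with the amino group now on C6, and `[CH2:1]=[CH:8]C(C)(C)C`, with the tert-butyl group on C8.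

The saddle point and the minima on both sides were optimised at B3LYP-D3(BJ)/def2-SVP in the gas phase. Every other level named below is a single point on those structures. How high does the barrier stand at the optimisation level? What does each of the other levels give for this saddle point? What reaction energy does each level give? And by how much does each barrier differ from the one at the optimisation level?

Unless something else is named, an energy here is an electronic energy at B3LYP-D3(BJ)/def2-SVP in the gas phase, and a barrier is counted from the minimum at the reactant end of the path. For this step, the calculation finds a barrier of 69.7 kcal/mol in electronic energy above the minimum at the reactant end of the path at B3LYP-D3(BJ)/def2-SVP in the gas phase. The next level carries the basis set of the optimisation and leaves out the dispersion term. For the saddle point it yields a barrier of 69.6 kcal/mol in electronic energy above the minimum at the reactant end of the path at B3LYP/def2-SVP//B3LYP-D3(BJ)/def2-SVP in the gas phase. Two levels remain, and they share one basis set, which differs from that of the optimisation. The first of them assigns the saddle point a barrier of 73.5 kcal/mol in electronic energy above the minimum at the reactant end of the path at M06-2X/def2-TZVP//B3LYP-D3(BJ)/def2-SVP in the gas phase. The second assigns it a barrier of 74.3 kcal/mol in electronic energy above the minimum at the reactant end of the path at ωB97M-V/def2-TZVP//B3LYP-D3(BJ)/def2-SVP in the gas phase.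

Now the reaction energies, in the same order of levels. The step carries a 4.3 kcal/mol reaction energy in electronic energy between the minima at the two ends of the path at B3LYP-D3(BJ)/def2-SVP in the gas phase. Next comes a 0.2 kcal/mol reaction energy in electronic energy between the minima at the two ends of the path at B3LYP/def2-SVP//B3LYP-D3(BJ)/def2-SVP in the gas phase. The third entry in the series is a 5.8 kcal/mol reaction energy in electronic energy between the minima at the two ends of the path at M06-2X/def2-TZVP//B3LYP-D3(BJ)/def2-SVP in the gas phase. The series closes with a 6.0 kcal/mol reaction energy in electronic energy between the minima at the two ends of the path at ωB97M-V/def2-TZVP//B3LYP-D3(BJ)/def2-SVP in the gas phase.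

What remains is the difference of each barrier from the one at the optimisation level, again in the same order. The dispersion term comes first. At B3LYP-D3(BJ)/def2-SVP, in electronic energy, the D3(BJ) dispersion term moves the barrier, counted from the minimum at the reactant end of the path, by 0.0 kcal/mol, which counts as about the same. For the next level in the order, going from B3LYP-D3(BJ)/def2-SVP to M06-2X/def2-TZVP//B3LYP-D3(BJ)/def2-SVP, in electronic energy in the gas phase, raises the barrier, counted from the minimum at the reactant end of the path, by 3.8 kcal/mol. And for the last of them, going from B3LYP-D3(BJ)/def2-SVP to ωB97M-V/def2-TZVP//B3LYP-D3(BJ)/def2-SVP, in electronic energy in the gas phase, raises the barrier, counted from the minimum at the reactant end of the path, by 4.7 kcal/mol.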